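The 3-furyl member is drawn as `c1cc[c:8]([O:9]/[CH:4]=[N:7]/c2ccoc2)cc1>>c1cc[c:8]([N:7](c2ccoc2)[CH:4]=[O:9])cc1`, and the 2-fluorophenyl member as `Fc1ccccc1/[N:7]=[CH:4]/[O:9][c:8]1ccccc1>>Fc1ccccc1[N:7]([CH:4]=[O:9])[c:8]1ccccc1`. The pair shown is made of two reactions of a single class: from left to right as drawn, a Chapman rearrangement each time.

The single change between the two structures is the group on N7: a 3-furyl ring in the 3-furyl member, a 2-fluorophenyl ring in the 2-fluorophenyl member. On the left-hand side of each reaction, C4 bears one hydrogen, a double bond to N7 and a single bond to O9, and O9 carries a phenyl ring through its carbon C8. On the right-hand side, N7 carries three groups: a formyl group through C4, the phenyl ring through C8, and the ring that differs between the members; O9 is bound to C4 alone. C8-N7 forms and C8-O9 breaks. In the same step, C4-N7 drops to a single bond and O9-C4 rises to a double bond. The changed group stands directly on N7 on both sides, and N7 is an atom whose bonds change. The furan ring of the 3-furyl member has five ring atoms, the fluorinated ring of the 2-fluorophenyl member six. The ring oxygen of the 3-furyl group and the fluorine of the 2-fluorophenyl group each stand three bonds from N7.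

Which member has the lower, that is the more negative, reaction energy is said only for differences above 1.0 kcal/mol; either member's reaction energy is a difference between the reactant and the product, each at its lowest located minimum: right-hand side less left-hand side; reactants and products keep the structures optimised at B3LYP-D3(BJ)/def2-SVP, at whichever level their energy is computed; the reaction energies compared are electronic ones, for the gas phase. Taken at B3LYP/def2-SVP, the reaction energy is -16.3 kcal/mol in the 3-furyl member's case and -14.0 kcal/mol in the 2-fluorophenyl member's: a difference of 2.3 kcal/mol, and the 3-furyl member lies lower. The 3-furyl member's reaction energy at B3LYP-D3(BJ)/def2-SVP amounts to -19.3 kcal/mol, the 2-fluorophenyl member's to -17.3 kcal/mol: a difference of 2.0 kcal/mol, and the 3-furyl member lies lower. Run the 2-fluorophenyl member's reaction forwards and the 3-furyl member's backwards, on paper: the energy of that exchange is the 2-fluorophenyl member's reaction energy less the 3-furyl member's. Between B3LYP/def2-SVP and B3LYP-D3(BJ)/def2-SVP the shifts in reaction energy are -3.0 kcal/mol for the 3-furyl member, -3.3 kcal/mol for the 2-fluorophenyl member: the difference goes from +2.3 kcal/mol to +2.0 kcal/mol, a change of 0.3 kcal/mol. The count for this class covers 178 pairs built from 132 reactions: by size, reaction energies shift by 2.3 kcal/mol in the median and differences change by 0.4 kcal/mol; eight in ten differences change by no more than 1.4 kcal/mol; a lower member is named at B3LYP/def2-SVP in 90 pairs; at B3LYP-D3(BJ)/def2-SVP that member stays lower in 56, gives way in none, and the call is too close in 34; this pair was itself counted. For one more pair from the class, estimate the difference at B3LYP-D3(BJ)/def2-SVP by the one at B3LYP/def2-SVP; eight times out of ten the two lie within 1.4 kcal/mol; in 56 of the 90 ranked pairs the lower member stays the same; single reaction energies are shifted at least twice as much, 2.3 kcal/mol against 0.4 kcal/mol in the median; the counts compare one setting with the other and give no verdict on either level. The rule, applied to this pair, misses by 0.3 kcal/mol, within the 1.4 kcal/mol allowed; the 3-furyl member stays the lower member, at B3LYP/def2-SVP and at B3LYP-D3(BJ)/def2-SVP.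

How often such an estimate holds was counted on some computed cases of the class; for further cases it may hold less often.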